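Notes to self on this shift. The forecaster had the structures, the list of changing bonds, the level, the medium and the question; it had no number from the calculation. The reaction as drawn is `C[C:3](C)([CH:1]=O)/[C:2](N)=[CH:7]/N>>C[C:3](C)=[C:2](N)[C@@H:7](N)[CH:1]=O`.

Reading the left side: C1 is the formyl carbon and sits on C3, a quaternary carbon that also bears two methyl groups. C3 is joined to C2, which carries an amino group and is double-bonded to C7, and C7 carries the second amino group. On the right side C1 sits on C7, and the double bond runs between C3 and C2. So C1-C7 forms, C3-C1 breaks, C3-C2 rises to a double bond and C2-C7 drops to a single bond.

The forecaster pictured this as a shift of an acyl group from one end of an allylic frame to the other. It reasoned that such a thermal shift is no easy concerted path. It expected C1 to pass over the allyl system while loosely attached to both C3 and C7. The forecaster judged that the substituents should help somewhat. It reasoned that the amino groups should enrich the allyl part in electrons and that the formyl group should be electron poor. It argued that charge could then separate in the bridged arrangement, with iminium character at C2 and partial negative character on the formyl carbon. It also thought the two methyl groups should favour releasing the quaternary centre into a tetrasubstituted alkene. The forecaster concluded that the shift would remain hard even with this help.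

For the shape, the forecaster judged the step close to thermoneutral. It inferred a central transition state from that, with the migrating carbon about equidistant from C3 and C7. It expected both partial bonds to be long and the forming one to be slightly longer than the breaking one.

Now the calculation. What follows is electronic energy at ωB97M-V/def2-TZVP on geometries from B3LYP-D3(BJ)/def2-SVP in the gas phase wherever nothing else is named, with each barrier counted from the minimum at the reactant end of the path. The shift costs a barrier of 34.7 kcal/mol in electronic energy above the minimum at the reactant end of the path at ωB97M-V/def2-TZVP//B3LYP-D3(BJ)/def2-SVP in the gas phase. The blind forecast of 40.0 kcal/mol for the barrier in electronic energy above the minimum at the reactant end of the path at ωB97M-V/def2-TZVP//B3LYP-D3(BJ)/def2-SVP in the gas phase lies 5.3 kcal/mol over the calculated value. The step as a whole comes with a reaction energy of -0.8 kcal/mol in electronic energy between the minima at the two ends of the path at ωB97M-V/def2-TZVP//B3LYP-D3(BJ)/def2-SVP in the gas phase. Along the way, the path has a single stage.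

Next the geometry. The reacting atoms form a ring of four atoms at the transition state. Take C3-C1, the bond that breaks. The optimised structures have C3-C1 measuring 1.53 Å at the reactant end of the path and C3-C1 measuring 1.76 Å at the transition state. The forecast of 2.10 Å for C3-C1 is 0.34 Å longer than the calculated value. Then C1-C7, the new bond. Here the calculation has C1-C7 measuring 1.53 Å at the product end of the path and C1-C7 measuring 1.75 Å at the transition state. The forecast of 2.15 Å for C1-C7 is 0.40 Å longer than the calculated value. Side by side, C1-C7 at the transition state, 1.75 Å, and C3-C1, 1.76 Å, are about the same.

Distances alone leave open how far each bond has changed, so bond orders come next. For the record, the charges are IAO charges and the bond orders are of Wiberg's kind, in the IAO basis, at B3LYP-D3(BJ)/def2-SVP. The two bonds to C1 carry a bond order of 0.65 for C1-C7 at the transition state and a bond order of 0.64 for C3-C1. The two bonds around C2 come in with a bond order of 1.09 for C3-C2 and a bond order of 1.07 for C2-C7. As progress, C1-C7 has covered 67% of the way to its product bond order, and C3-C1 has covered 32% of the way to its product bond order. C1-C7 is further along than C3-C1 at the transition state, with a synchronicity of 0.65 at the transition state. The two forming and breaking bonds have made 50% of their change in bond order on average at the transition state. The blind forecast that the transition state would be central holds: the transition state is central.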